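`C[C:5](=[CH2:6])[CH-:2][N+:9](c1ccc(C#N)cc1)=[CH2:7]`

Student: When someone quotes "the barrier" of this step, which number do they mean?

Tutor: Let us start with the drawing, since the step comes before its numbers. C5 carries a methyl group and a double bond to the methylene end C6. Its other neighbour is C2, which bears the formal negative charge. Next to C2 stands N9, with the formal positive charge, a para-cyanophenyl ring and a double bond to the methylene end C7. Here is the step as drawn: `C[C:5](=[CH2:6])[CH-:2][N+:9](c1ccc(C#N)cc1)=[CH2:7]>>C[C:5]1=[CH:2][N:9](c2ccc(C#N)cc2)[CH2:7][CH2:6]1`.

Reading across, C7-C6 forms. In the same step, C2-C5 rises to a double bond, N9-C7 drops to a single bond and C5-C6 drops to a single bond. The product is drawn with a five-membered ring and carries no formal charges. As drawn, from left to right, this step is a 1,5-electrocyclisation of a C-vinyl azomethine ylide.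

Your question now opens into several smaller ones. How high is the barrier? From which starting point is it counted? How does the number move from one level of theory to another, and what does a surrounding medium do to it?

We need a convention before any energy: unless something else is named, an energy here is an electronic energy at ωB97M-V/def2-TZVP on geometries from B3LYP-D3(BJ)/def2-SVP in the gas phase, and a barrier is counted from the reactant at its lowest located minimum. On that convention, the calculation gives a barrier of 7.8 kcal/mol in electronic energy above the reactant at its lowest located minimum at ωB97M-V/def2-TZVP//B3LYP-D3(BJ)/def2-SVP in the gas phase.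

The minimum at the end of the path is a starting point of its own. Here the climb comes out as a barrier of 7.8 kcal/mol in electronic energy above the minimum at the reactant end of the path at ωB97M-V/def2-TZVP//B3LYP-D3(BJ)/def2-SVP in the gas phase.

Now the level of theory. Keeping the structures of the saddle point and of the minima on both sides as B3LYP-D3(BJ)/def2-SVP gave them, the barrier in electronic energy above the reactant at its lowest located minimum in the gas phase is 7.4 kcal/mol at B3LYP-D3(BJ)/def2-SVP, 7.0 kcal/mol at B3LYP/6-31G(d), 8.6 kcal/mol at M06-2X/def2-TZVP, 8.3 kcal/mol at ωB97X-D/6-311+G(d,p) and 7.8 kcal/mol at ωB97M-V/def2-TZVP.

Each of these can be set against the level that supplied the geometries. From B3LYP-D3(BJ)/def2-SVP to B3LYP/6-31G(d)//B3LYP-D3(BJ)/def2-SVP the barrier, counted from the reactant at its lowest located minimum, moves by 0.4 kcal/mol, which counts as about the same; both barriers are in electronic energy in the gas phase. Likewise, from B3LYP-D3(BJ)/def2-SVP to M06-2X/def2-TZVP//B3LYP-D3(BJ)/def2-SVP the barrier, counted from the reactant at its lowest located minimum, rises by 1.2 kcal/mol; both barriers are in electronic energy in the gas phase. Then, from B3LYP-D3(BJ)/def2-SVP to ωB97X-D/6-311+G(d,p)//B3LYP-D3(BJ)/def2-SVP the barrier, counted from the reactant at its lowest located minimum, moves by 0.9 kcal/mol, which counts as about the same; both barriers are in electronic energy in the gas phase.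

The surrounding medium comes last. Going from the gas phase to a conductor-like polarizable continuum model of acetonitrile at B3LYP-D3(BJ)/def2-SVP, in electronic energy, moves the barrier, counted from the reactant at its lowest located minimum, by 0.1 kcal/mol, which counts as about the same. Likewise, going from the gas phase to the SMD (solvation model based on density) continuum model of acetonitrile at B3LYP-D3(BJ)/def2-SVP, in electronic energy, moves the barrier, counted from the reactant at its lowest located minimum, by 0.5 kcal/mol, which counts as about the same. Then, going from the gas phase to a conductor-like polarizable continuum model of toluene at B3LYP-D3(BJ)/def2-SVP, in electronic energy, moves the barrier, counted from the reactant at its lowest located minimum, by 0.0 kcal/mol, which counts as about the same. Finally, going from the gas phase to the SMD (solvation model based on density) continuum model of toluene at B3LYP-D3(BJ)/def2-SVP, in electronic energy, moves the barrier, counted from the reactant at its lowest located minimum, by 0.3 kcal/mol, which counts as about the same.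

Where does the step lead? The step has a reaction energy of -49.7 kcal/mol in electronic energy between the minima at the two ends of the path at B3LYP-D3(BJ)/def2-SVP in the gas phase. It also has a reaction energy of -53.2 kcal/mol in electronic energy between the minima at the two ends of the path at ωB97M-V/def2-TZVP//B3LYP-D3(BJ)/def2-SVP in the gas phase.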